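The question is which numbers can be quoted as the barrier of one step, and what separates them. In the step as drawn, `N(C(=O)[C@H](CC(C)C)[N:5]1Cc2c(C1)cccc2)c1sccn1.[CH3:3][Br:4]>>C1c2ccccc2C[N+:5]1([C@H](C(=O)Nc1sccn1)CC(C)C)[CH3:3].[Br-:4]`, N5 is bonded to two benzylic methylene groups and to a stereocentre. That stereocentre bears an isobutyl group and an amide carbonyl, and the amide nitrogen carries a thiazole ring. C3 is a methyl carbon with Br4 as its only heavy neighbour. Between the two sides, N5-C3 forms and C3-Br4 breaks. In the product N5 bears a positive formal charge, and Br4 stands alone as bromide.

The change drawn is a halide displacement at carbon by a tertiary amine.

How high is the saddle point? Which kind of energy is meant, and from which zero is it counted? For the answer, gas-phase electronic energy is meant, counted from the isolated molecules, unless noted. OrbMol v2 (a neural network potential) produced the energies and structures. On this footing the calculation gives the step a barrier of 25.2 kcal/mol above the isolated molecules, in electronic energy. The path began from a single starting conformer.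

The next kind of energy here is free energy. In the treatment of low modes after Grimme, each vibration's entropy lies between that of a harmonic oscillator and that of a free rotor, the softer the vibration the closer to the rotor, while zero-point energy and enthalpy stay harmonic. With this treatment the same saddle point carries a barrier of 38.7 kcal/mol above the separated molecules, in free energy (Grimme's treatment of low modes, at 298 K and 1 atm). On the scale of free energy, the barrier from the separated molecules stands 13.5 kcal/mol above its value in electronic energy.

What happens when the zero moves? The second zero gives the step a barrier of 28.9 kcal/mol above the two partners' complex, in electronic energy. Counting from the two partners' complex instead of the isolated molecules puts 3.7 kcal/mol on the electronic barrier. For the same saddle point and the second zero, the count comes to a barrier of 31.8 kcal/mol above the partners' complex, in free energy. The potential imitates ωB97M-V in def2-TZVPD.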